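Let us put the reactant on the board, `C/N=C(C)/[O+:1]=[C-:5]\[CH3:4]`, and read it as drawn. O1 carries a formal positive charge and C5 a formal negative one, and the two are joined by a double bond. On its other side O1 holds the imine carbon, which bears a methyl group and is doubly bonded to a nitrogen with a methyl group of its own. C5 has just one further neighbour, the methyl carbon C4, and H4 is one of the hydrogens on C4.

Now the product, `C/N=C(\C)[O:1][CH:5]=[CH2:4]`. H4 has moved over to the neighbouring carbon. The C4-H4 bond breaks and the C5-H4 bond forms. The C5-O1 bond drops to a single bond, and the C5-C4 bond rises to a double bond, so both formal charges are gone and we are left with a vinyl group on oxygen. At the saddle point C4, C5 and H4 make up a three-membered ring of reacting atoms, and O1 stands outside that ring, on C5.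

The saddle point and the minima on both sides of it were optimised at B3LYP-D3(BJ)/def2-SVP in the gas phase; every other level we have is a single point on those geometries. What we want to know is this: how high is the climb for the hydrogen shift, and how far does that number depend on the level we ask?

Before any energy goes on the board, our convention: what follows is electronic energy at B3LYP-D3(BJ)/def2-SVP in the gas phase wherever nothing else is named, with each barrier counted from the minimum at the reactant end of the path.

We begin with the shifts, and with the dispersion term by itself: at B3LYP-D3(BJ)/def2-SVP, in electronic energy, the D3(BJ) dispersion term moves the barrier, counted from the minimum at the reactant end of the path, by 0.1 kcal/mol, which counts as about the same. Next we turn to another level, and going from B3LYP-D3(BJ)/def2-SVP to M06-2X/def2-TZVP//B3LYP-D3(BJ)/def2-SVP, in electronic energy in the gas phase, moves the barrier, counted from the minimum at the reactant end of the path, by 0.2 kcal/mol, which counts as about the same. For the last level on our list, going from B3LYP-D3(BJ)/def2-SVP to ωB97M-V/def2-TZVP//B3LYP-D3(BJ)/def2-SVP, in electronic energy in the gas phase, moves the barrier, counted from the minimum at the reactant end of the path, by 0.6 kcal/mol, which counts as about the same.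

And now the barriers themselves, written out side by side in one line: on the geometries optimised at B3LYP-D3(BJ)/def2-SVP, the saddle point's and those of the minima on both sides, the barrier in electronic energy above the minimum at the reactant end of the path in the gas phase comes to 20.2 kcal/mol at B3LYP-D3(BJ)/def2-SVP, 20.1 kcal/mol at B3LYP/def2-SVP, 20.0 kcal/mol at M06-2X/def2-TZVP and 20.8 kcal/mol at ωB97M-V/def2-TZVP.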